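Of the bonds to be made and broken in `COC(=O)C[C:1](=[CH2:9])[C:8](C(=O)OC)=[N+:6]=[N-:5]>>COC(=O)C[C:1]1=[C:8](C(=O)OC)[N:6]=[N:5][CH2:9]1`, the drawing has one, C9-N5, which is made, and none that is broken. The step drawn here, read from left to right, is a 1,5-electrocyclisation of a vinyldiazo compound to a 3H-pyrazole. The reactant carries a diazo group on C8: N6 is bonded to C8 and bears the formal positive charge, and N5 is the terminal nitrogen with the formal negative charge. C8 also bears a methyl ester group and is singly bonded to C1. C1 carries a methylene group that ends in a second methyl ester, and it is double-bonded to C9, a terminal methylene carbon with two hydrogens. N5 and C9 are the two ends of a chain of five atoms, and the new bond between them closes a five-membered ring. C1-C8 rises to a double bond, and C9-C1 and C8-N6 drop to single bonds. The product carries no formal charge, and C9, now a ring methylene carbon, stands between N5 and C1. All barriers rest on electronic energies from B3LYP-D3(BJ)/def2-SVP; a solvent model enters by single points alone, on the geometries optimised in the gas phase; each barrier stands above the reactant at its lowest located minimum. This step has a barrier of 26.5 kcal/mol in a conductor-like polarizable continuum model of acetonitrile and one of 25.8 kcal/mol in the SMD (solvation model based on density) continuum model of acetonitrile, and the shift is -0.7 kcal/mol. In the class as counted, 97 steps, this change of model moves the barrier by -0.6 kcal/mol in the median; -0.7 kcal/mol to -0.3 kcal/mol covers eight of ten steps; this step, itself counted, lies at the lower edge of that span. For a further step that belongs to this class, take 0.6 kcal/mol off its barrier in the conductor-like model of acetonitrile to estimate the one in the SMD model of acetonitrile; the margin that goes with the estimate is 0.3 kcal/mol (so far does the span reach from its median); what the margin covers is the shift's spread among the counted steps, not a model's error. Taking this step as the case, 26.5 kcal/mol less 0.6 kcal/mol is 25.9 kcal/mol; in the SMD model of acetonitrile the calculation finds 25.8 kcal/mol; the gap, 0.1 kcal/mol, lies inside the margin; had nothing been taken off, 0.7 kcal/mol would lie between the two.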